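`COC[N:3]=[N+:5]=[N-:1].C[C:2](C1CCC1)=[CH2:9]`

Two bonds have to be made, N3-C9 and N1-C2, in this reaction: `COC[N:3]=[N+:5]=[N-:1].C[C:2](C1CCC1)=[CH2:9]>>COC[N:3]1[N:5]=[N:1][C@:2](C)(C2CCC2)[CH2:9]1`. C9-C2 drops to a single bond, and N3-N5 drops to a single bond as well. N5-N1 is drawn double on both sides of the arrow.

On the left, three nitrogens stand in a chain. N3 carries the methoxymethyl group, N5 in the middle has the formal positive charge, and N1 at the open end has the formal negative charge. The other molecule is an alkene: C2 carries a methyl group and a cyclobutyl ring, and C9 is the methylene end. On the right, N3 is bonded to C9 and N1 to C2, so N3, N5, N1, C2 and C9 make up a ring of five atoms. The formal charges are gone there, the methoxymethyl group still sits on N3, and C2 still carries its methyl group and its cyclobutyl ring.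

The step drawn here, read from left to right, is a 1,3-dipolar cycloaddition of an azide to an alkene.

The drawing gives atoms and connections and leaves distances and energies open, so those come from the calculation. Unless the sentence names something else, read every energy as electronic energy at B3LYP-D3(BJ)/def2-SVP in the gas phase and every barrier as measured from the complex of the two partners. Bond orders are Wiberg bond orders in the IAO basis. What separates N3 from C9 and N1 from C2 on the climb, and what is the energy at that place?
25% of the way along the stretch of the path in which the bonds change, the electronic energy at B3LYP-D3(BJ)/def2-SVP in the gas phase lies 19.0 kcal/mol above the complex of the two partners; N3-C9 measures 2.32 Å (bond order 0.17), N1-C2 measures 2.38 Å (0.16).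

The next place to look at is the saddle point, where N3, N5, N1, C2 and C9 form the ring of five atoms of the transition state. Where does the transition state lie? 39% of the stretch of the path in which the bonds change lies before the transition state. How far has the pair N3-C9 and N1-C2 come there? The two forming bonds have made 32% of their change in bond order at the transition state, on average: by that measure (under 40% early, over 60% late) it is early; where it lies on the way, in per cent of the stretch, is another measure. Along the path the bonds change in one stage.

That transition state has a height as well. How high is it? The calculation gives a barrier of 20.8 kcal/mol at B3LYP-D3(BJ)/def2-SVP in the gas phase, in electronic energy, above the complex of the two partners, and next to it a barrier of 25.4 kcal/mol at ωB97M-V/def2-TZVP//B3LYP-D3(BJ)/def2-SVP in the gas phase, in electronic energy, above the complex of the two partners.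

On the other side of the transition state, N3-C9 and N1-C2 are again the bonds to read. What are their lengths and orders there? 77% of the way along the stretch of the path in which the bonds change, the electronic energy at B3LYP-D3(BJ)/def2-SVP in the gas phase lies 3.4 kcal/mol above the complex of the two partners; N3-C9 measures 1.77 Å (bond order 0.78), N1-C2 measures 1.84 Å (0.73). At 77% of that stretch the path is not yet at its end: the energy there lies 28.0 kcal/mol above the minimum at the product end of the path. The step comes with a -24.6 kcal/mol reaction energy at B3LYP-D3(BJ)/def2-SVP in the gas phase, in electronic energy, between the minima at the two ends of the path.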